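`Cl[C:3]1=[CH:2][CH:6]=[CH:9]C1.CCC[CH:8]=[O:1]`

I start with the ring of reacting atoms at the saddle point: six atoms, C3, C2, C6, C9, O1 and C8. Now the step as drawn: `Cl[C:3]1=[CH:2][CH:6]=[CH:9]C1.CCC[CH:8]=[O:1]>>CCC[C@H:8]1[C@:3]2(Cl)C[C@@H:9]([CH:6]=[CH:2]2)[O:1]1`. As drawn, from left to right, this step is a hetero-Diels-Alder reaction of a diene with a heterodienophile.

I read the structures. The five-membered carbon ring holds chlorine on C3 and has its double bonds in C3-C2 and C6-C9. The aldehyde has a propyl group on C8, and C8-O1 is its double bond. Two bonds form: C3-C8 and C9-O1. C3-C2 drops to a single bond. C6-C9 drops to a single bond. C8-O1 drops to a single bond. C2-C6 rises to a double bond. The saddle point is endo, with propyl as the reference group.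

I fix the structures now. The saddle point and the minima on both sides were optimised at B3LYP-D3(BJ)/def2-SVP. Every other level is a single point on those structures. How high is the barrier at the geometry's own level? What does each other level give? How far does each stand from the geometry's own value?

What follows is electronic energy at B3LYP-D3(BJ)/def2-SVP in the gas phase, with each barrier counted from the separated molecules, wherever nothing else is named. I begin at home, where the step has a 17.0 kcal/mol barrier in electronic energy above the separated molecules at B3LYP-D3(BJ)/def2-SVP in the gas phase. With the basis set changed, the calculation finds a 16.3 kcal/mol barrier in electronic energy above the separated molecules at B3LYP-D3(BJ)/6-31G(d)//B3LYP-D3(BJ)/def2-SVP in the gas phase. I keep that basis set and change the functional, and I get an 18.1 kcal/mol barrier in electronic energy above the separated molecules at M06-2X/6-31G(d)//B3LYP-D3(BJ)/def2-SVP in the gas phase. The remaining level brings its own functional and its own basis set, and there I have a 24.0 kcal/mol barrier in electronic energy above the separated molecules at ωB97X-D/def2-TZVP//B3LYP-D3(BJ)/def2-SVP in the gas phase.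

Now the reaction energies, level by level in the same order. I start again at home, with a reaction energy of -9.4 kcal/mol in electronic energy between the separate, relaxed molecules of the two sides at B3LYP-D3(BJ)/def2-SVP in the gas phase. Next I write down a reaction energy of -10.4 kcal/mol in electronic energy between the separate, relaxed molecules of the two sides at B3LYP-D3(BJ)/6-31G(d)//B3LYP-D3(BJ)/def2-SVP in the gas phase. Then comes a reaction energy of -16.3 kcal/mol in electronic energy between the separate, relaxed molecules of the two sides at M06-2X/6-31G(d)//B3LYP-D3(BJ)/def2-SVP in the gas phase. I close this row with a reaction energy of -8.5 kcal/mol in electronic energy between the separate, relaxed molecules of the two sides at ωB97X-D/def2-TZVP//B3LYP-D3(BJ)/def2-SVP in the gas phase.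

Now the shifts against the geometry's own level. I take the basis-set change to begin with. In electronic energy in the gas phase, the change from B3LYP-D3(BJ)/def2-SVP to B3LYP-D3(BJ)/6-31G(d)//B3LYP-D3(BJ)/def2-SVP moves the barrier, counted from the separated molecules, by 0.7 kcal/mol: the two values count as about the same. I turn to the remaining pair of levels. In electronic energy in the gas phase, the change from B3LYP-D3(BJ)/def2-SVP to ωB97X-D/def2-TZVP//B3LYP-D3(BJ)/def2-SVP raises the barrier, counted from the separated molecules, by 7.0 kcal/mol.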